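The bonds to be broken in `N#C[C:4]1=[C:5](C#N)[C@:9]2(c3cccc(Cl)c3)[CH:11]=[CH:7][C@H:8]1[CH2:6][CH2:3]2>>N#C[c:4]1[c:5](C#N)[c:9](-c2cccc(Cl)c2)[cH:11][cH:7][cH:8]1.[CH2:6]=[CH2:3]` are C9-C3 and C8-C6, and the bond to be made up to a double bond is C6-C3. As drawn, from left to right, this step is a retro-Diels-Alder loss of an alkene from a bicyclooctadiene to an arene. The reactant `N#C[C:4]1=[C:5](C#N)[C@:9]2(c3cccc(Cl)c3)[CH:11]=[CH:7][C@H:8]1[CH2:6][CH2:3]2` has a bicyclic skeleton of eight carbons, with C9 and C8 as its two bridgeheads and three bridges of two carbons each between them. One bridge runs through C5 and C4 and holds a drawn double bond between those atoms. Each of the two bears a cyano group; C5 is the carbon bonded to C9, and C4 the carbon bonded to C8. The second bridge runs through C11 and C7 and holds the other drawn double bond, with one hydrogen on each carbon; C11 is bonded to C9, and C7 to C8. The third bridge is saturated: C3 and C6 are methylene carbons joined by a single bond, with C3 on C9 and C6 on C8. C9 carries a chlorophenyl group, with the chlorine meta to the point of attachment, and C8 carries one hydrogen. Both bridgeheads are stereocentres as drawn, and every species is neutral. Once C9-C3 and C8-C6 are broken, C3 and C6 leave as ethylene, `C=C`, and each keeps its two hydrogens. What is new in `N#C[c:4]1[cH:8][cH:7][cH:11][c:9](-c2cccc(Cl)c2)[c:5]1C#N` is the benzene ring of C4, C5, C9, C11, C7 and C8, whose six ring bonds are C9-C5, C9-C11, C4-C8, C8-C7, C5-C4 and C7-C11. Its two cyano groups stand on neighbouring carbons, and C9 now links the new ring directly to the chlorophenyl ring, with C11, C7 and C8 each bearing one hydrogen. The geometries come from B3LYP-D3(BJ)/def2-SVP; the barriers, electronic energies in the gas phase, count from the reactant at its lowest located minimum. Between B3LYP-D3(BJ)/def2-SVP and B3LYP-D3(BJ)/def2-TZVP this step's barrier moves by -2.5 kcal/mol: from 28.4 kcal/mol to 25.9 kcal/mol. The class's own record, 78 steps computed alike: a median move of -2.5 kcal/mol, eight of ten from -2.8 kcal/mol to -2.1 kcal/mol: this step lies inside that span. For a next step of this class computed alike: add the class's median to the barrier at B3LYP-D3(BJ)/def2-SVP and allow for 0.4 kcal/mol: so near the sum came to the barrier at B3LYP-D3(BJ)/def2-TZVP in eight of ten or more of these steps. For this step too the sum came within the allowance: 25.9 kcal/mol, 0.0 kcal/mol from its barrier at B3LYP-D3(BJ)/def2-TZVP. On the same geometries the more reliable ωB97M-V/def2-TZVP gives this step a barrier of 35.2 kcal/mol.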